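Notes to self on the azide plus alkene cycloaddition, starting from what is drawn.

The azide is `N#CC[N:6]=[N+:2]=[N-:8]`. N6 is the nitrogen that carries the cyanomethyl group; N2 is the central nitrogen with the formal positive charge; N8 is the terminal nitrogen with the formal negative charge and has no substituent. The alkene is `COC[C:3](C)=[CH2:5]`. C3 is the substituted end: it holds a methyl group and a methoxymethyl group. C5 is a plain methylene end. In the product `COC[C@:3]1(C)[N:6](CC#N)[N:2]=[N:8][CH2:5]1` the substituted nitrogen has ended up on the substituted carbon, and the bare nitrogen on the methylene carbon. C3 is a stereocentre in the product, with four different neighbours: methyl, methoxymethyl, N6 and C5.

Bond bookkeeping from the drawings. N6-C3 forms. N8-C5 forms. C3-C5 drops to a single bond. N6-N2 drops to a single bond. The product ring, as drawn, has five members and keeps one nitrogen-nitrogen double bond. At the saddle point the reacting atoms N6, N2, N8, C5 and C3 make up a ring of five atoms.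

Questions to carry along the path. How long are the two new bonds where the bond changes start, and what has the energy cost been by then? Where on the path does the transition state sit? Do the bond changes come in one go or in separate stages? How high is the barrier?

Conventions, so that I do not mix things up later: the bond orders are of Wiberg's kind, in the IAO basis and the charges are IAO charges. Also, unless something else is named, an energy here is an electronic energy at B3LYP-D3(BJ)/def2-SVP in the gas phase, and a barrier is counted from the complex of the two partners.

Start at the reactant end and look at the two gaps between the nitrogen ends of the azide and the two alkene carbons. 1% into the stretch of the path in which the bonds change, the electronic energy at B3LYP-D3(BJ)/def2-SVP in the gas phase stands at 8.7 kcal/mol above the complex of the two partners; N6-C3 is 2.58 Å long (bond order 0.05), N8-C5 is 2.61 Å long (0.05).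

Next thing to locate is the top of the profile. In the calculation, the transition state lies at 41% of the stretch of the path in which the bonds change. As for its character, judged by how far the bond changes have come, the transition state is early.

Now the shape question, with the two new bonds watched side by side. Along the path the bonds change in one stage. For each new bond there is a marker of its progress: N6-C3 is half changed at 59% of the stretch of the path in which the bonds change, and N8-C5 is half changed at 50% of that stretch.

Past the top, the things to look at are again the two ring-closing distances and their bond orders, plus where the energy stands relative to the starting complex. 73% into the stretch of the path in which the bonds change, the electronic energy at B3LYP-D3(BJ)/def2-SVP in the gas phase stands at 4.9 kcal/mol above the complex of the two partners; N6-C3 is 1.93 Å long (bond order 0.62), N8-C5 is 1.73 Å long (0.80).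

Last, the height of the climb, at the geometry level and then with the single-point level beside it. The path's own top corresponds to a barrier in electronic energy above the complex of the two partners at B3LYP-D3(BJ)/def2-SVP in the gas phase that comes to 16.7 kcal/mol. On the same geometries, the second computed value is a barrier in electronic energy above the complex of the two partners at ωB97M-V/def2-TZVP//B3LYP-D3(BJ)/def2-SVP in the gas phase that comes to 21.7 kcal/mol.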